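`C[Si](C)(C)/[CH:2]=[CH:1]/[C:4](=[OH+])[CH:7]=[CH2:8]`

A trimethylsilyl group sits on C2, C8 is a bare methylene end, and C4, flanked by C1 and C7, carries the protonated carbonyl oxygen: `C[Si](C)(C)/[CH:2]=[CH:1]/[C:4](=[OH+])[CH:7]=[CH2:8]>>C[Si](C)(C)[C@@H:2]1[CH2:8][CH+:7][C:4](O)=[CH:1]1`. C2 and C8 are the two ends that must meet. C8-C2 forms. C8-C7, C1-C2 and the bond from C4 to oxygen each drop to a single bond, and C1-C4 rises to a double bond. The product is drawn with a five-membered carbon ring. Its formal positive charge stands on C7, and the hydroxyl group stays on C4.

The step drawn here, read from left to right, is a Nazarov cyclisation.

The forecaster reasoned that closure would cost the extended conjugation over the five carbons. It also expected a cost in twisting the reactant out of its lowest minimum. The forecaster reasoned that the new carbon-carbon bond would be the main return. It expected further gains from oxygen lone-pair donation and from silicon stabilisation, but was probably mistaken about the oxygen, whose donation weakens on closure as the hydroxyl ends up on the middle carbon of an allyl cation. The forecaster concluded that a barrier would stand before a reaction that ran downhill.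

As for the energies, barriers are counted from the reactant at its lowest located minimum; unless something else is named they are given in electronic energy, in the gas phase, at ωB97M-V/def2-TZVP//B3LYP-D3(BJ)/def2-SVP. The calculation places the saddle point at a barrier of 19.3 kcal/mol in electronic energy above the reactant at its lowest located minimum at ωB97M-V/def2-TZVP//B3LYP-D3(BJ)/def2-SVP in the gas phase. The blind forecast of 14.0 kcal/mol for the barrier in electronic energy above the reactant at its lowest located minimum at ωB97M-V/def2-TZVP//B3LYP-D3(BJ)/def2-SVP in the gas phase came out 5.3 kcal/mol too low.

That figure is bare electronic energy, and the first correction to it is vibrational. Zero-point energy is the energy of vibration that a molecule keeps even at absolute zero. With this term included, the saddle point stands at a barrier of 18.1 kcal/mol in electronic energy with zero-point energy above the reactant at its lowest located minimum at ωB97M-V/def2-TZVP//B3LYP-D3(BJ)/def2-SVP in the gas phase. Next in line comes a barrier of 17.5 kcal/mol in enthalpy above the reactant at its lowest located minimum at ωB97M-V/def2-TZVP//B3LYP-D3(BJ)/def2-SVP in the gas phase. The following step brings a barrier of 18.9 kcal/mol in free energy (harmonic, 1 atm) above the reactant at its lowest located minimum at ωB97M-V/def2-TZVP//B3LYP-D3(BJ)/def2-SVP in the gas phase. A different treatment of the low modes, along with a change of standard state, leads to a barrier of 18.8 kcal/mol in free energy (low modes after Grimme, 1 M) above the reactant at its lowest located minimum at ωB97M-V/def2-TZVP//B3LYP-D3(BJ)/def2-SVP in the gas phase.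

The geometries can stay while the method changes. The barrier in electronic energy above the reactant at its lowest located minimum in the gas phase, always with the saddle point and the minima on both sides as optimised at B3LYP-D3(BJ)/def2-SVP, comes to 21.1 kcal/mol at B3LYP-D3(BJ)/def2-SVP, 20.2 kcal/mol at M06-2X/6-31G(d), 19.9 kcal/mol at M06-2X/def2-TZVP, 19.5 kcal/mol at ωB97X-D/6-311+G(d,p) and 19.3 kcal/mol at ωB97M-V/def2-TZVP. Set against the method of the geometry, in electronic energy in the gas phase, the change from B3LYP-D3(BJ)/def2-SVP to M06-2X/def2-TZVP//B3LYP-D3(BJ)/def2-SVP lowers the barrier, counted from the reactant at its lowest located minimum, by 1.2 kcal/mol.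

Continuum models of two solvents come last. Going from the gas phase to the SMD (solvation model based on density) continuum model of toluene at B3LYP-D3(BJ)/def2-SVP, in electronic energy, lowers the barrier, counted from the reactant at its lowest located minimum, by 2.2 kcal/mol, and going from the gas phase to the SMD (solvation model based on density) continuum model of acetonitrile at B3LYP-D3(BJ)/def2-SVP, in electronic energy, lowers the barrier, counted from the reactant at its lowest located minimum, by 3.3 kcal/mol.

The step ends in the ring-closed cation. For the whole step, the calculation arrives at a reaction energy of -15.8 kcal/mol in electronic energy between the minima at the two ends of the path at ωB97M-V/def2-TZVP//B3LYP-D3(BJ)/def2-SVP in the gas phase. The blind forecast of -9.0 kcal/mol for the reaction energy in electronic energy between the separate, relaxed molecules of the two sides at ωB97M-V/def2-TZVP//B3LYP-D3(BJ)/def2-SVP in the gas phase came out 4.9 kcal/mol too high.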